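`C[Se@:9](=[O:3])[C:7]1(C(=O)C(F)(F)F)CC[CH2:6]1`

I begin at the reactant end of the path, where H6 still sits on C6 and Se9 still sits on C7. The step as drawn is `C[Se@:9](=[O:3])[C:7]1(C(=O)C(F)(F)F)CC[CH2:6]1>>C[Se:9][OH:3].O=C(C(F)(F)F)[C:7]1=[CH:6]CC1`. As drawn, from left to right, this step is a selenoxide syn elimination.

I read the reactant first. Se9 carries a methyl group, the oxygen O3 and the carbon C7. C7 also bears a carbonyl group, and that carbonyl carbon bears the trifluoromethyl group. The carbon ring of this molecule has four atoms. C6 is a ring neighbour of C7, and H6 is one of its hydrogens.

Now the other side. In `C[Se:9][OH:3]`, the former H6 sits on O3, and O3 sits on Se9. In `O=C(C(F)(F)F)[C:7]1=[CH:6]CC1`, the carbon ring still has four atoms, and C7 still bears the carbonyl group.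

I count the changes. H6-O3 forms. H6-C6 breaks. C7-Se9 breaks. C6-C7 rises to a double bond. Se9-O3 drops to a single bond. In the calculation the reacting atoms form a ring of five atoms at the transition state. I name them: C6, C7, Se9, O3 and H6.

Before I go on along the path, I fix my terms. Unless something else is named, barriers are counted from the minimum at the reactant end of the path and given in electronic energy, in the gas phase, at B3LYP-D3(BJ)/def2-SVP. Bond orders are Wiberg bond orders in the IAO basis.

I follow H6 between C6 and O3, and C7-Se9 beside it. The point at 50% of the stretch of the path in which the bonds change has an electronic energy at B3LYP-D3(BJ)/def2-SVP in the gas phase of 13.5 kcal/mol above the minimum at the reactant end of the path, with 1.55 Å for H6-O3 (bond order 0.19), 1.16 Å for H6-C6 (0.72), 2.60 Å for C7-Se9 (0.39).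

Where does the transition state lie? The transition state lies at 59% of the stretch of the path in which the bonds change.

How high does it stand? The calculation gives a barrier that comes to 14.9 kcal/mol above the minimum at the reactant end of the path, in electronic energy at B3LYP-D3(BJ)/def2-SVP in the gas phase. Beside it stands a barrier that comes to 23.9 kcal/mol above the minimum at the reactant end of the path, in electronic energy at ωB97M-V/def2-TZVP//B3LYP-D3(BJ)/def2-SVP in the gas phase.

How far along is the transition state by its bonds? Early or late is judged here by the bond orders: on average the three forming and breaking bonds have come 48% of their way at the transition state (early under 40%, late over 60%), which makes it central; the place on the way, in per cent of the stretch, is a second measure.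

Do H6-C6 and H6-O3 change together or one after the other? Along the path H6-C6 and H6-O3 change together.

Which of the two has come further at the transition state? At the transition state, H6-C6 and H6-O3 are about equally far along.

Where do these two reach the middle of their change? H6-C6 reaches half of its change at 60% of the stretch of the path in which the bonds change, and H6-O3 reaches half of its change at 61% of that stretch.

And C7-Se9? C7-Se9 reaches half of its change at 53% of that stretch.

Past the saddle point I look at H6 on O3 and at the distance C7-Se9. The point at 96% of the stretch of the path in which the bonds change has an electronic energy at B3LYP-D3(BJ)/def2-SVP in the gas phase of 0.6 kcal/mol above the minimum at the reactant end of the path, with 0.99 Å for H6-O3 (bond order 0.80), 1.87 Å for H6-C6 (0.07), 2.87 Å for C7-Se9 (0.07). The path goes on beyond the point at 96% of that stretch: the energy there is still 5.6 kcal/mol above the minimum at the product end of the path. The step carries a reaction energy that comes to -5.0 kcal/mol between the minima at the two ends of the path, in electronic energy at B3LYP-D3(BJ)/def2-SVP in the gas phase.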